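`CS(=O)(=O)[N:7]=[N+:4]=[N-:3].CN(C)C(=O)[CH:8]=[CH2:6]`

Take the ring of five reacting atoms at the saddle point, N7, N4, N3, C6 and C8, in the step `CS(=O)(=O)[N:7]=[N+:4]=[N-:3].CN(C)C(=O)[CH:8]=[CH2:6]>>CN(C)C(=O)[C@H:8]1[N:7](S(C)(=O)=O)[N:4]=[N:3][CH2:6]1`. As drawn, from left to right, this step is a 1,3-dipolar cycloaddition of an azide to an alkene.

Now read the structures with me. In the first molecule, N7 carries the methylsulfonyl group and stands at one end of the chain N7, N4, N3. The second molecule holds the double bond C8-C6, and C8 carries the dimethylamide group. What has to change on the way to the right-hand side? Two bonds form. N7-C8 joins the sulfonyl-bearing nitrogen to the substituted carbon, and N3-C6 joins the end nitrogen to the methylene end. N7-N4 drops to a single bond. C8-C6 drops to a single bond as well. At the saddle point the carbonyl group on C8 is s-cis, its oxygen on the same side of its bond to C8 as the double bond C8-C6.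

Where do the structures come from? The saddle point and the minima on both sides were optimised at B3LYP-D3(BJ)/def2-SVP, and every other level you meet here is a single point on those geometries. You now have two open questions. How high is the barrier at each level? And what is the reaction energy at each?

Fix the convention before any energy: unless something else is named, an energy here is an electronic energy at B3LYP-D3(BJ)/def2-SVP in the gas phase and a barrier is counted from the separated molecules.

What does a change of basis set alone do to the barrier? With B3LYP-D3(BJ)/def2-SVP as the reference, B3LYP-D3(BJ)/def2-TZVP//B3LYP-D3(BJ)/def2-SVP gives a barrier, counted from the separated molecules, that is 6.0 kcal/mol higher, in electronic energy in the gas phase. And a level that changes both functional and basis set? With B3LYP-D3(BJ)/def2-SVP as the reference, M06-2X/def2-TZVP//B3LYP-D3(BJ)/def2-SVP gives a barrier, counted from the separated molecules, that is 11.3 kcal/mol higher, in electronic energy in the gas phase. One level remains, on that same basis set. With B3LYP-D3(BJ)/def2-SVP as the reference, ωB97X-D/def2-TZVP//B3LYP-D3(BJ)/def2-SVP gives a barrier, counted from the separated molecules, that is 11.4 kcal/mol higher, in electronic energy in the gas phase.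

Now take the barriers themselves, in the same order of levels. The calculation starts from a 3.8 kcal/mol barrier at B3LYP-D3(BJ)/def2-SVP in the gas phase, in electronic energy, above the separated molecules. Next stands a 9.8 kcal/mol barrier at B3LYP-D3(BJ)/def2-TZVP//B3LYP-D3(BJ)/def2-SVP in the gas phase, in electronic energy, above the separated molecules. Then you read a 15.1 kcal/mol barrier at M06-2X/def2-TZVP//B3LYP-D3(BJ)/def2-SVP in the gas phase, in electronic energy, above the separated molecules. The list closes with a 15.2 kcal/mol barrier at ωB97X-D/def2-TZVP//B3LYP-D3(BJ)/def2-SVP in the gas phase, in electronic energy, above the separated molecules.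

What about the two ends of the path, the separate molecules on the left and the product on the right? Go through the levels once again. The optimisation level gives a -31.7 kcal/mol reaction energy at B3LYP-D3(BJ)/def2-SVP in the gas phase, in electronic energy, between the separate, relaxed molecules of the two sides. Next comes a -23.2 kcal/mol reaction energy at B3LYP-D3(BJ)/def2-TZVP//B3LYP-D3(BJ)/def2-SVP in the gas phase, in electronic energy, between the separate, relaxed molecules of the two sides. Then you have a -29.4 kcal/mol reaction energy at M06-2X/def2-TZVP//B3LYP-D3(BJ)/def2-SVP in the gas phase, in electronic energy, between the separate, relaxed molecules of the two sides. The list closes with a -29.1 kcal/mol reaction energy at ωB97X-D/def2-TZVP//B3LYP-D3(BJ)/def2-SVP in the gas phase, in electronic energy, between the separate, relaxed molecules of the two sides.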